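Start with what hangs on the reacting atoms in `FC(F)(F)Oc1ccc([C:4]#[N+:2][S-:9])cc1.Cl[C:6]#[CH:3]>>FC(F)(F)Oc1ccc(-[c:4]2[n:2][s:9][cH:3][c:6]2Cl)cc1`. In the first molecule, C4 carries a benzene ring, and that ring has a trifluoromethoxy group at the position opposite C4. Apart from that ring, the one neighbour of C4 is N2, joined to it by a drawn triple bond. S9 sits on N2 at the end of the chain and has no further group. N2 has a formal plus charge and S9 a formal minus charge. This molecule is an aryl nitrile sulfide, with a reacting chain of three atoms: C4, N2 and S9. The second molecule is chloroacetylene. Its two carbons are joined by a triple bond, C6 holds the chlorine and C3 holds a hydrogen. One alkyne carbon pairs with each end of the chain: the chlorine-bearing C6 meets the aryl-bearing C4, and the hydrogen-bearing C3 meets S9. C4-C6 forms and S9-C3 forms, and these two new bonds close a five-membered ring of C4, N2, S9, C3 and C6. No bond breaks in the drawing. C4-N2 and C6-C3, each drawn triple in its reactant, are now bonds of the ring, and the formal charges are gone. We have computed 37 reactions of this reaction's class ourselves and counted them into a card (the numbers of one class's reactions, counted together); as drawn, each of them is a 1,3-dipolar cycloaddition of a nitrile sulfide to an alkyne; they all pair a nitrile sulfide with a terminal alkyne; for each the path counted is the one that bonds the substituted carbon of the alkyne to the carbon end of the dipole. The setting: electronic energy, ωB97M-V/def2-TZVP//B3LYP-D3(BJ)/def2-SVP, the gas phase; a barrier is measured from the separated molecules. On the card the middle eight tenths of the barriers run from 10.7 kcal/mol to 12.5 kcal/mol, around a median of 11.8 kcal/mol. As an estimate for a member left out, the median of the others has a mean absolute error of 0.6 kcal/mol; for 100% of the members it lies within two kcal/mol. The other members' median gives this reaction 11.8 kcal/mol. This reaction's calculated barrier is 12.1 kcal/mol. This reaction's barrier falls inside the span of eight of ten of the card's barriers. By 0.3 kcal/mol the estimate is too low: a miss smaller than the card's mean error, 0.6 kcal/mol. At the saddle point, in eight of ten of the card's reactions C4-C6 measures between 2.38 Å and 2.40 Å; the card's estimate is 2.38 Å, the calculated length 2.38 Å; in eight of ten of the card's reactions S9-C3 measures between 2.66 Å and 2.68 Å; the card's estimate is 2.67 Å, the calculated length 2.67 Å.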